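The labels on `C[C:2](C)=[C:4](N)O[CH:3]=[O:5]>>C[C:2]1(C)[O:5][CH:3]2O[C:4]21N` name the bonds to be made and changed: C4-C3 and C2-O5 form, and C4-C2 and C3-O5 each drop to a single bond. In this step, as in every member of its class, a carbon-carbon bond forms, a carbon-oxygen bond forms, a carbon-carbon double bond becomes a single bond and a carbon-oxygen double bond becomes a single bond; the members are steps that start from one molecule, all from a public data set and recomputed here. The class takes in which changing bonds share an atom and leaves out all else in a structure; in size the members go up to 9 non-hydrogen atoms. The reactant is an open chain with no ring, a formate ester whose alcohol part is an enol. C2 and C4 are the two ends of its carbon-carbon double bond. C2 bears two methyl groups. C4 bears an amino group and the ester oxygen, and that oxygen links it to C3. C3 is the formyl carbon, with one hydrogen and its double bond to O5. At the saddle point the reacting atoms C2, C4, C3 and O5 form a ring of four atoms. The product is bicyclic. A four-membered ring runs through C2, C4, C3 and O5, and a three-membered ring holds C3, C4 and the former ester oxygen, with the bond between C3 and C4 shared by both rings. C2 now bears two methyl groups, O5 and C4. C3 bears one hydrogen and two ring oxygens, and C4 bears the amino group and a ring oxygen between its two carbon neighbours. Counted from the minimum at the reactant end of the path: electronic energies, gas phase, geometries from B3LYP-D3(BJ)/def2-SVP throughout. -0.5 kcal/mol: by so much this step's barrier moves from B3LYP/def2-SVP, 77.3 kcal/mol, to B3LYP-D3(BJ)/def2-SVP, 76.8 kcal/mol. The 118 steps of its class computed alike show -0.4 kcal/mol in the median for that change, eight of ten between -0.9 kcal/mol and +0.4 kcal/mol: this step lies inside that span. In the median the class hardly moves, by -0.4 kcal/mol: what matters is the allowance; take the barrier at B3LYP/def2-SVP of a next step computed alike and add the median of its class; the barrier at B3LYP-D3(BJ)/def2-SVP should lie within 0.8 kcal/mol of that: it held in eight of ten or more of these steps. If nothing is added, this step's barrier at B3LYP/def2-SVP is 0.5 kcal/mol off the one at B3LYP-D3(BJ)/def2-SVP; the sum with the median, 76.9 kcal/mol, is 0.1 kcal/mol off, within the allowance. The 118 steps counted include this step.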